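`C[C:5]#[CH:1].C1CCC([S:4][OH:6])C1>>C[C:5](=[CH2:1])[S@:4](C1CCCC1)=[O:6]`

`C[C:5]#[CH:1].CC(=O)OC[S:4][OH:6]>>CC(=O)OC[S@@:4]([C:5](C)=[CH2:1])=[O:6]`

Read from left to right, both reactions drawn here are of one class: each is a syn addition of a sulfenic acid to an alkyne over five centres, giving the vinyl sulfoxide.

A single group on sulfur is what differs between the two drawings: the cyclopentyl member has a cyclopentyl ring on S4, and the acetoxymethyl member has an acetoxymethyl group there. The alkyne partner in both is propyne, with C1 as its terminal carbon, which carries one hydrogen, and C5 as its internal carbon, which bears the methyl group. The other partner is a sulfenic acid, with S4 bonded to O6 and O6 bonded to H6. In both reactions two bonds form and one breaks: C5-S4 forms, C1-H6 forms and O6-H6 breaks. C1-C5, drawn as a triple bond in propyne, is drawn as a double bond in the product, and S4-O6 goes from a single to a double bond. The changed group sits directly on S4, an atom that gains a bond. The cyclopentyl group is a saturated ring of five carbons. In the acetoxymethyl member, a methylene carbon links S4 to the oxygen of an acetate ester. Each product is a vinyl sulfoxide: S4 holds O6, its original group and C5, and C1 is the methylene end of the alkene, with the former H6 on it.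

Two barriers that lie 1.0 kcal/mol or less apart count as too close to call; the zero of both barriers is the separated molecules; all barriers here are electronic energies in the gas phase; each structure is the one optimised at B3LYP-D3(BJ)/def2-SVP, whatever the level of its energy.

At B3LYP-D3(BJ)/def2-SVP the calculation gives 7.5 kcal/mol for the cyclopentyl member and 13.6 kcal/mol for the acetoxymethyl member, a gap of 6.1 kcal/mol with the cyclopentyl member as the lower.

At ωB97M-V/def2-TZVP, the cyclopentyl member has a barrier of 13.7 kcal/mol and the acetoxymethyl member one of 19.7 kcal/mol; the cyclopentyl member's is the lower by 6.0 kcal/mol.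

Between B3LYP-D3(BJ)/def2-SVP and ωB97M-V/def2-TZVP the two barriers move by +6.2 kcal/mol (the cyclopentyl member) and +6.1 kcal/mol (the acetoxymethyl member); with its sign, as the acetoxymethyl member's barrier less the cyclopentyl member's, the gap reads +6.1 kcal/mol and then +6.0 kcal/mol: a move of 0.1 kcal/mol.

Among 212 counted pairs that 169 reactions of the class form, the sizes of the moves have these medians: 6.2 kcal/mol for a barrier, 0.3 kcal/mol for a gap; for eight of ten gaps the move is 0.6 kcal/mol or less; 99 of the pairs have a gap that is called at B3LYP-D3(BJ)/def2-SVP: at ωB97M-V/def2-TZVP the order is kept in 91 of these, turned round in none and too close to call in 8; the count takes in this pair too.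

For a further pair of this class, take the gap at B3LYP-D3(BJ)/def2-SVP as the estimate of the gap at ωB97M-V/def2-TZVP, usually to within 0.6 kcal/mol; a single barrier is another matter: its median move, 6.2 kcal/mol, is at least twice the gap's, 0.3 kcal/mol; how true either level is lies outside these numbers.

This pair's own move of the gap, 0.1 kcal/mol, lies within the 0.6 kcal/mol that covers eight cases of ten; the order of the two holds, with the cyclopentyl member the lower at B3LYP-D3(BJ)/def2-SVP as at ωB97M-V/def2-TZVP.

How often such an estimate holds was counted on some computed cases of the class; for further cases it may hold less often.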